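`C1NC12C[O:8][CH2:6]2`

C6 is a ring methylene carbon bonded to O8, and its two hydrogens, here called H6a and H6b, leave in the reaction as drawn: `C1NC12C[O:8][CH2:6]2>>C1N[C@@]12C[O+:8]=[C-:6]2.[H][H]`.

Sorted by what happens to the bonds, this step stands with steps that start from one molecule, from two public data sets, recomputed at one level, in which likewise a hydrogen-hydrogen bond forms, two carbon-hydrogen bonds break and a carbon-oxygen single bond becomes a double bond. The class takes in which changing bonds share an atom and leaves out all else in a structure; in size the members go up to 8 non-hydrogen atoms.

What is the reactant? Its six non-hydrogen atoms make up two rings that share one quaternary carbon. One ring has three members: the shared carbon, a methylene carbon and a nitrogen bearing one hydrogen. The other ring has four members: the shared carbon, a methylene carbon, O8 and C6.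

What stands at C6 and O8? C6 has four neighbours: H6a, H6b, O8 and the shared carbon. O8 has two: C6 and the methylene carbon of the same ring. The nitrogen sits on the shared carbon, so it stands next to a direct neighbour of C6 and has no bond to C6 itself.

Which bonds change? Two bonds at C6 break: C6-H6a and C6-H6b. H6a-H6b forms in the same step and gives dihydrogen, the second product. C6-O8 rises to a double bond.

What is new in the other product? Its four-membered ring now holds a carbon-oxygen double bond. C6 bears no hydrogen and a formal negative charge, and O8 bears a formal positive charge.

The two barriers are taken from the minimum at the reactant end of the path; one level serves throughout, B3LYP-D3(BJ)/def2-SVP, for geometries and harmonic frequencies too; free energies are for an ideal gas at 1 atm, 298.15 K; in this class one molecule passes through the saddle point. To reach a free energy of activation the electronic barrier is corrected for zero-point energy, for thermal enthalpy and, through minus the temperature times its change, for entropy. -6.3 kcal/mol: that is the correction of this step, whose barrier is 85.2 kcal/mol in electronic energy and 78.9 kcal/mol in free energy. Over 64 counted steps of the class: a median correction of -6.5 kcal/mol, -7.2 kcal/mol to -6.1 kcal/mol for four in five; this step's correction lies inside that range. With only the electronic barrier of a further step in hand: take off 6.5 kcal/mol, keep 0.7 kcal/mol as margin; at least four of five counted steps lay inside. What the median correction gives here, 78.7 kcal/mol, misses the computed 78.9 kcal/mol by 0.2 kcal/mol: inside the margin.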